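Let us look first at what hangs on the reacting atoms. On the board stands `CC[C:6]([CH:2]=[CH2:7])=[CH2:9].COC(=O)C[CH:5]=[O:8]>>CC[C:6]1=[CH:2][CH2:7][C@@H:5](CC(=O)OC)[O:8][CH2:9]1`. C6 carries the ethyl group and is joined to C9, a bare methylene end. C6 is also joined to C2, whose neighbour C7 is a second methylene end. C5 is the aldehyde carbon, double-bonded to O8, and a methylene next to it links C5 to the methyl ester group. Reading across the arrow, C7-C5 and C9-O8 are new bonds, and a ring of six atoms closes through O8. C2-C6 rises to a double bond, while C7-C2, C6-C9 and C5-O8 each drop to a single bond.

The step drawn here, read from left to right, is a hetero-Diels-Alder reaction of a diene with a heterodienophile.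

What should the structures alone tell us? The forecaster reasoned that the ethyl group would raise the diene's frontier orbital and favour reaction. It thought that the place of this group on C6 would also cost a little, since the enriched diene end would then not face the electrophilic carbon. The ester one carbon from the aldehyde should activate the carbonyl only mildly. The forecaster concluded that an uncatalysed gas-phase addition of so unactivated a carbonyl would not come easily. For the overall energy, the forecaster reasoned that three pi bonds would be traded for two sigma bonds and a new carbon-carbon double bond. The step should run downhill, but it should do so less than an all-carbon version, because the strong carbonyl pi bond would be sacrificed.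

So how high is the climb? We need our terms on the board: unless something else is named, an energy here is an electronic energy at ωB97M-V/def2-TZVP on geometries from B3LYP-D3(BJ)/def2-SVP in the gas phase and a barrier is counted from the separated molecules. For the saddle point joining our two molecules, the calculation gives a barrier of 23.9 kcal/mol at ωB97M-V/def2-TZVP//B3LYP-D3(BJ)/def2-SVP in the gas phase, in electronic energy, above the separated molecules. On that climb, the blind forecast of 26.0 kcal/mol for the barrier in electronic energy above the separated molecules at ωB97M-V/def2-TZVP//B3LYP-D3(BJ)/def2-SVP in the gas phase turned out 2.1 kcal/mol too high.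

Now we keep the structures and change the method. Level after level on the same structures (the saddle point and the minima on both sides, from B3LYP-D3(BJ)/def2-SVP), the barrier in electronic energy above the separated molecules in the gas phase reads 17.2 kcal/mol at B3LYP-D3(BJ)/def2-SVP, 21.7 kcal/mol at B3LYP-D3(BJ)/def2-TZVP, 24.2 kcal/mol at M06-2X/def2-TZVP, 24.7 kcal/mol at ωB97X-D/def2-TZVP and 23.9 kcal/mol at ωB97M-V/def2-TZVP. Take the basis set alone: going from B3LYP-D3(BJ)/def2-SVP to B3LYP-D3(BJ)/def2-TZVP//B3LYP-D3(BJ)/def2-SVP, in electronic energy in the gas phase, raises the barrier, counted from the separated molecules, by 4.5 kcal/mol. Then we turn to another functional: going from B3LYP-D3(BJ)/def2-SVP to M06-2X/def2-TZVP//B3LYP-D3(BJ)/def2-SVP, in electronic energy in the gas phase, raises the barrier, counted from the separated molecules, by 7.0 kcal/mol. From that same start, going from B3LYP-D3(BJ)/def2-SVP to ωB97X-D/def2-TZVP//B3LYP-D3(BJ)/def2-SVP, in electronic energy in the gas phase, raises the barrier, counted from the separated molecules, by 7.5 kcal/mol.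

Where does the step lead? The path ends with a reaction energy of -24.4 kcal/mol at ωB97M-V/def2-TZVP//B3LYP-D3(BJ)/def2-SVP in the gas phase, in electronic energy, between the minima at the two ends of the path. We also have a reaction energy of -22.2 kcal/mol at B3LYP-D3(BJ)/def2-SVP in the gas phase, in electronic energy, between the minima at the two ends of the path. The two sides show a reaction energy of -29.0 kcal/mol at ωB97M-V/def2-TZVP//B3LYP-D3(BJ)/def2-SVP in the gas phase, in electronic energy, between the separate, relaxed molecules of the two sides. The blind forecast of -22.0 kcal/mol for the reaction energy in electronic energy between the separate, relaxed molecules of the two sides at ωB97M-V/def2-TZVP//B3LYP-D3(BJ)/def2-SVP in the gas phase turned out 7.0 kcal/mol too high.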